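The question: when `C=[N+](C)[N-]C(=O)C(F)(F)F` meets the terminal alkyne `C#Cc1cc(F)cc(F)c1`, which way round does the ring close, and how do the two orientations compare at their transition states?

The answer starts from the labelled structures. In `C[N+:6](=[CH2:9])[N-:2]C(=O)C(F)(F)F`, N6 carries a methyl group and a formal positive charge and is double-bonded to the methylene carbon C9. Its neighbour N2 carries the formal negative charge and the trifluoroacetyl group. In `Fc1cc(F)cc([C:4]#[CH:3])c1`, the triple bond joins C4, which bears the difluorophenyl ring, to C3, which bears a hydrogen atom.

C9 and N2 are the two ends that must each bond to one alkyne carbon, and two orientations exist. On the substituted carbon at nitrogen path, `C[N+:6](=[CH2:9])[N-:2]C(=O)C(F)(F)F.Fc1cc(F)cc([C:4]#[CH:3])c1>>C[N:6]1[CH2:9][CH:3]=[C:4](c2cc(F)cc(F)c2)[N:2]1C(=O)C(F)(F)F`, C9-C3 and N2-C4 form. On the substituted carbon at carbon path, `C[N+:6](=[CH2:9])[N-:2]C(=O)C(F)(F)F.Fc1cc(F)cc([C:4]#[CH:3])c1>>C[N:6]1[CH2:9][C:4](c2cc(F)cc(F)c2)=[CH:3][N:2]1C(=O)C(F)(F)F`, C9-C4 and N2-C3 form. Each product is a five-membered ring. On each path, C9-N6 drops to a single bond and C3-C4 drops from a triple to a double bond.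

Three questions are open. How high is each barrier? Do the barriers separate the two orientations? At each transition state, how far have the two new bonds come relative to each other, and where does the charge sit?

The setting, unless another is named: electronic energy, ωB97M-V/def2-TZVP//B3LYP-D3(BJ)/def2-SVP, the gas phase, with a barrier measured from the separated molecules.

How high are the two barriers? In the calculation, the barrier in electronic energy above the separated molecules at ωB97M-V/def2-TZVP//B3LYP-D3(BJ)/def2-SVP in the gas phase on the substituted carbon at carbon path, 11.0 kcal/mol, and that on the substituted carbon at nitrogen path, 10.7 kcal/mol, are about the same. Set directly side by side, the barrier in electronic energy above the separated molecules at ωB97M-V/def2-TZVP//B3LYP-D3(BJ)/def2-SVP in the gas phase of the substituted carbon at nitrogen path and that of the substituted carbon at carbon path lie 0.3 kcal/mol apart, which counts as about the same. On the choice of orientation, the substituted carbon at nitrogen path and the substituted carbon at carbon path lie too close to name a winner.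

Turning to the transition states, the bond orders are of Wiberg's kind, in the IAO basis and the charges are IAO charges, at B3LYP-D3(BJ)/def2-SVP. As for their place along the paths, the transition state is early in both paths. As for overall progress and C9, the two paths are about the same in the mean share of their change in bond order that the two forming bonds have made and the charge on C9, all at the transition state.

How evenly do the two new bonds advance on each path? In the computed structures, the synchronicity at the transition state of the substituted carbon at nitrogen path, 0.36, is smaller than that at the transition state of the substituted carbon at carbon path, 0.85. Which bond has come further on the substituted carbon at nitrogen path? C9-C3 is further along than N2-C4 at the transition state of the substituted carbon at nitrogen path.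

Where does the charge sit? At the nitrogen end, the charge on N2 at the transition state of the substituted carbon at carbon path, -0.30 e, is more positive than that at the transition state of the substituted carbon at nitrogen path, -0.34 e. For the alkyne carbons, the substituted carbon at nitrogen path shows C3 with a charge of -0.22 e at the transition state of the substituted carbon at nitrogen path and C4 with a charge of 0.02 e. The substituted carbon at carbon path shows C3 with a charge of -0.16 e at the transition state of the substituted carbon at carbon path and C4 with a charge of -0.07 e.

And the two ring products? The reaction energy in electronic energy between the separate, relaxed molecules of the two sides at ωB97M-V/def2-TZVP//B3LYP-D3(BJ)/def2-SVP in the gas phase on the substituted carbon at carbon path, -59.0 kcal/mol, and that on the substituted carbon at nitrogen path, -58.6 kcal/mol, are about the same.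

Finally, the same two transition states give a second pair of numbers: the barrier in electronic energy above the separated molecules at B3LYP-D3(BJ)/def2-SVP in the gas phase on the substituted carbon at nitrogen path, 2.3 kcal/mol, is lower than that on the substituted carbon at carbon path, 7.0 kcal/mol.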